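The forecaster had the two drawn structures, the list of bonds that change, the method and the medium. It had no geometry, no energy and no bond order from any calculation.

What do the structures say? The reactant `C=[C:3]1[O:8][C:5]1(CC)[CH2:7]N` holds a ring of three atoms, C3, O8 and C5. C3 carries a methylene group outside the ring through a double bond. C5 carries an ethyl group and the aminomethyl carbon C7. In the product `C=[C:3]([CH2:7]N)[C:5](CC)=[O:8]` the ring is gone. C7-C3 forms, C7-C5 breaks, C3-O8 breaks, and C5-O8 rises to a double bond. The aminomethyl group moves from one ring carbon to the other while the oxygen stays on C5 as a ketone oxygen.

How high should the barrier be? The forecaster reasoned that no acid or base helps here, so that the push would have to come from the opening of the ring and from the new carbonyl group. It reasoned that pulling O8 away from C3 would leave positive character on an alkene carbon, which it thought poorly suited to carry it. The forecaster concluded that C7 would have to arrive as the oxygen leaves, so that the positive character would fall on C5. It thought the amino group would make C7 a reasonable migrating group. From the missing catalyst and the vinylic receiving carbon it expected a barrier that the opening of the ring would ease only slightly.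

What should the saddle point look like? The forecaster pictured C7 bridging C3 and C5 almost symmetrically. It expected the breaking C3-O8 and the forming C7-C3 to be stretched to the same length. The forecaster judged that breaking and making would each be about midway, and that the carbonyl group would still be incomplete, so it expected a central transition state.

Now the calculation, beginning with the geometry. The reacting atoms form a ring of four atoms at the saddle point, which has a single imaginary frequency of 652i cm-1. The forming bond comes out as C7-C3 measuring 2.52 Å at the transition state, against C7-C3 measuring 1.52 Å at the product end of the path. On this distance, the blind forecast of 2.05 Å for C7-C3 at the transition state is 0.47 Å shorter than the calculated value.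

What of the carbon-oxygen bond that opens the ring? The optimised structures have C3-O8 measuring 1.35 Å at the reactant end of the path and C3-O8 measuring 2.18 Å at the transition state. The forecast of 2.05 Å for C3-O8 is 0.13 Å shorter than the calculated value and counts as a hit.

Where is the migrating carbon still attached? The old bond starts as C7-C5 measuring 1.53 Å at the reactant end of the path and reaches C7-C5 measuring 1.81 Å at the transition state. There this bond is still much shorter than C7-C3, so the bridge is less symmetrical than the forecaster pictured. The motion across the saddle point belongs largely to this bond: of the stretching of the three forming and breaking bonds in the imaginary mode, C7-C5 makes up 83%.

How far has each bond come? For what follows, charges are IAO charges and bond orders are Wiberg bond orders in the IAO basis, at B3LYP-D3(BJ)/def2-SVP. In these terms C3-O8 has made 72% of its change in bond order at the transition state, while C7-C5 has made 38% of its change in bond order. For the new bond, C7-C3 has made 8% of its change in bond order. Over all of them, the three forming and breaking bonds have made 39% of their change in bond order on average. Regarding the place of the saddle point on the path, the blind forecast that the transition state would be central does not hold: the saddle point is early.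

Where does the charge go? The oxygen has O8 with a charge of -0.38 e at the reactant end of the path and O8 with a charge of -0.60 e at the transition state. Its former partner shows C3 with a charge of 0.21 e at the reactant end of the path and C3 with a charge of 0.18 e at the transition state.

The energies remain. As a convention, what follows is electronic energy at ωB97M-V/def2-TZVP on geometries from B3LYP-D3(BJ)/def2-SVP in the gas phase wherever nothing else is named, with each barrier counted from the minimum at the reactant end of the path. The rearrangement comes with a reaction energy of -25.6 kcal/mol in electronic energy between the minima at the two ends of the path at ωB97M-V/def2-TZVP//B3LYP-D3(BJ)/def2-SVP in the gas phase. Two other methods were tried on the same geometries; one yields a 62.0 kcal/mol barrier in electronic energy above the minimum at the reactant end of the path at B3LYP-D3(BJ)/def2-SVP in the gas phase. The other yields a 70.4 kcal/mol barrier in electronic energy above the minimum at the reactant end of the path at M06-2X/def2-TZVP//B3LYP-D3(BJ)/def2-SVP in the gas phase. The reference method finds a 68.7 kcal/mol barrier in electronic energy above the minimum at the reactant end of the path at ωB97M-V/def2-TZVP//B3LYP-D3(BJ)/def2-SVP in the gas phase. For this quantity, the blind forecast of 38.0 kcal/mol for the barrier in electronic energy above the minimum at the reactant end of the path at ωB97M-V/def2-TZVP//B3LYP-D3(BJ)/def2-SVP in the gas phase lies 30.7 kcal/mol under the calculated value.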